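`CC[O:6][C:8](=O)[CH:10]1[CH2:2][CH2:5][N:9]([c:3]2c3ncccc3c([N+](=O)[O-])c[cH:4]2)[CH2:1][CH2:7]1`

A piperidine ring and a quinoline are the rings here, joined by the single bond N9-C3, and you asked what it costs the piperidine ring to move. Here is the molecule: `CC[O:6][C:8](=O)[CH:10]1[CH2:2][CH2:5][N:9]([c:3]2c3ncccc3c([N+](=O)[O-])c[cH:4]2)[CH2:1][CH2:7]1`. The moving part is the piperidine ring itself, C2-C5-N9-C1-C7-C10, with C10 bonded back to C2. C10 carries an ethyl ester through C8, and a nitro group sits on the benzene ring of the quinoline, across from C3. The motion is a piperidine ring moving out of its chair. The chair is the one in which C8 on C10 is axial. The origin of the energies and coordinates is a neural network potential, OrbMol v2.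

The forecaster started from the familiar chair-to-twist-boat profile of cyclohexane, as the moving ring is a saturated amine ring. The forecaster reasoned that the electron-poor aryl group on N9, pulled on by the nitro group, flattened N9 and partly offset the crowding from the neighbouring quinoline ring nitrogen, which forced some twisting about N9-C3. A flatter N9 and softer carbon-nitrogen torsions led the forecaster to trim the cyclohexane barrier. It also judged that the axial C8 on C10 raised the starting chair through contact with axial hydrogens on the ring carbons beside N9, and that leaving this chair released the strain, lowering both the barrier and the end point. The ester could rotate out of the way, the forecaster thought, and C8 could take a pseudo-equatorial place in the twist-boat. The aryl group at the far end was pictured as staying roughly in place and adding little. The forecast therefore settled on a barrier a little under the cyclohexane value and a twist-boat somewhat below its cyclohexane height.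

Now the calculation. From the chair the ring passes to a twist-boat. The group joined through C8-C10 turns as well. The potential aims to copy ωB97M-V/def2-TZVPD. The tilt about N9-C3, counted from flat, is about 10° at the top. Barriers start from the starting minimum, in gas-phase electronic energy, except where stated. The ring faces a climb of 10.7 kcal/mol in electronic energy to the saddle point and a barrier of 10.8 kcal/mol in free energy at 298 K, low modes treated after Grimme. The path was followed from one initial conformer. The forecast of 8.8 kcal/mol for the barrier in electronic energy came out 1.9 kcal/mol too low. The step ends 4.7 kcal/mol above its start in electronic energy. The step also has a return barrier of 6.0 kcal/mol in electronic energy. The free energy of the step at 298 K comes to 4.2 kcal/mol. For end minus start in electronic energy the forecast was 4.0 kcal/mol, 0.7 kcal/mol too low. Whether this chair is the lower of the two was not computed. Other ways out of this chair, and the other chair, were not computed.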